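Start with the drawing, `CC(=O)[C@H]1[C@H](N(C)C)[C@@H:8]2[CH:7]=[CH:1][C@H:5]1[C:2](=O)[O:3]2>>O=[C:2]=[O:3].CC(=O)[C@H]1[C@H](N(C)C)[CH:8]=[CH:7][CH:1]=[CH:5]1`, and look at what sits around the reacting atoms. The acetyl group stands on the ring carbon next to C5. The dimethylamino group stands on the ring carbon next to C8. C5 carries the carbonyl carbon C2, C8 carries the ring oxygen O3, and C2 and O3 are bonded to each other, so those two atoms span C5 and C8 as a bridge. Which bonds must go? Two bonds break, C5-C2 and C8-O3, and the bridge leaves as carbon dioxide. In the ring left behind, C1-C7 drops to a single bond, while C5-C1 rises to a double bond and C7-C8 rises to a double bond. In the leaving fragment, O3-C2 rises to a double bond.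

As drawn, from left to right, this step is a retro-Diels-Alder loss of carbon dioxide from the bicyclic adduct of a 2-pyrone and an alkene.

What would you guess from the structures alone? The forecaster pictured a concerted loss of the bridge. It reasoned that two sigma bonds would be traded for a new pi bond and the stable carbon-oxygen double bond of carbon dioxide. It thought that the amino lone pair could give some stabilization at C8 and that the acetyl group could exert only a mild inductive pull. It concluded that neither would move the barrier much from that of a plain bridged lactone. The forecaster expected a downhill reaction as well, with stable carbon dioxide and a conjugated diene on the product side. It judged that the product ring would cap that gain.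

So how high is the climb? Barriers are counted from the reactant at its lowest located minimum; unless something else is named they are given in electronic energy, in the gas phase, at ωB97M-V/def2-TZVP//B3LYP-D3(BJ)/def2-SVP. The calculation arrives at a barrier of 39.5 kcal/mol in electronic energy above the reactant at its lowest located minimum at ωB97M-V/def2-TZVP//B3LYP-D3(BJ)/def2-SVP in the gas phase. The blind forecast of 28.0 kcal/mol for the barrier in electronic energy above the reactant at its lowest located minimum at ωB97M-V/def2-TZVP//B3LYP-D3(BJ)/def2-SVP in the gas phase was 11.5 kcal/mol too low.

That is the bare electronic energy, so what about the other kinds? With zero-point energy you have a barrier of 36.9 kcal/mol in electronic energy with zero-point energy above the reactant at its lowest located minimum at ωB97M-V/def2-TZVP//B3LYP-D3(BJ)/def2-SVP in the gas phase. For enthalpy you read a barrier of 37.2 kcal/mol in enthalpy above the reactant at its lowest located minimum at ωB97M-V/def2-TZVP//B3LYP-D3(BJ)/def2-SVP in the gas phase.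

The free energy of activation is the difference in free energy between the saddle point and the reactant, the quantity that enters the rate of the step. Here the harmonic treatment yields a barrier of 36.4 kcal/mol in free energy (harmonic, 1 atm) above the reactant at its lowest located minimum at ωB97M-V/def2-TZVP//B3LYP-D3(BJ)/def2-SVP in the gas phase. Change the standard state and you get a barrier of 36.4 kcal/mol in free energy (harmonic, 1 M) above the reactant at its lowest located minimum at ωB97M-V/def2-TZVP//B3LYP-D3(BJ)/def2-SVP in the gas phase. Treat the low modes after Grimme and the value is a barrier of 36.5 kcal/mol in free energy (low modes after Grimme, 1 atm) above the reactant at its lowest located minimum at ωB97M-V/def2-TZVP//B3LYP-D3(BJ)/def2-SVP in the gas phase. Change the standard state once again and you find a barrier of 36.5 kcal/mol in free energy (low modes after Grimme, 1 M) above the reactant at its lowest located minimum at ωB97M-V/def2-TZVP//B3LYP-D3(BJ)/def2-SVP in the gas phase.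

Now the level of theory. Keeping the structures of the saddle point and of the minima on both sides as B3LYP-D3(BJ)/def2-SVP gave them, the barrier in electronic energy above the reactant at its lowest located minimum in the gas phase is 32.5 kcal/mol at B3LYP-D3(BJ)/def2-SVP, 31.4 kcal/mol at B3LYP-D3(BJ)/6-31G(d), 38.1 kcal/mol at PBE0-D3(BJ)/def2-SVP, 40.1 kcal/mol at ωB97X-D/def2-SVP and 39.5 kcal/mol at ωB97M-V/def2-TZVP. What does each step away from the geometry's own level do? Going from B3LYP-D3(BJ)/def2-SVP to B3LYP-D3(BJ)/6-31G(d)//B3LYP-D3(BJ)/def2-SVP, in electronic energy in the gas phase, lowers the barrier, counted from the reactant at its lowest located minimum, by 1.1 kcal/mol. Next, going from B3LYP-D3(BJ)/def2-SVP to PBE0-D3(BJ)/def2-SVP//B3LYP-D3(BJ)/def2-SVP, in electronic energy in the gas phase, raises the barrier, counted from the reactant at its lowest located minimum, by 5.6 kcal/mol. Then, going from B3LYP-D3(BJ)/def2-SVP to ωB97X-D/def2-SVP//B3LYP-D3(BJ)/def2-SVP, in electronic energy in the gas phase, raises the barrier, counted from the reactant at its lowest located minimum, by 7.6 kcal/mol.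

And where does the step lead? The path ends with a reaction energy in electronic energy between the minima at the two ends of the path at ωB97M-V/def2-TZVP//B3LYP-D3(BJ)/def2-SVP in the gas phase that comes to -4.1 kcal/mol. The geometry search itself has a reaction energy in electronic energy between the minima at the two ends of the path at B3LYP-D3(BJ)/def2-SVP in the gas phase that comes to -7.8 kcal/mol. The separated products show a reaction energy in electronic energy between the separate, relaxed molecules of the two sides at ωB97M-V/def2-TZVP//B3LYP-D3(BJ)/def2-SVP in the gas phase that comes to -1.0 kcal/mol. The blind forecast of -15.0 kcal/mol for the reaction energy in electronic energy between the separate, relaxed molecules of the two sides at ωB97M-V/def2-TZVP//B3LYP-D3(BJ)/def2-SVP in the gas phase was 14.0 kcal/mol too low.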